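The forecaster's first look fell on one line: `Fc1ccccc1[C:8]#[N+:4][S-:7].CS[C:1]#[C:3]C>>CS[c:1]1[c:8](-c2ccccc2F)[n:4][s:7][c:3]1C`. The forecaster thought of the finished ring before anything else. The step drawn here, read from left to right, is a 1,3-dipolar cycloaddition of a nitrile sulfide to an alkyne. Partner A is `Fc1ccccc1[C:8]#[N+:4][S-:7]`, which bears N4, S7 and C8, and partner B is `C[C:3]#[C:1]SC`, which bears C1 and C3.

I read the drawing before I go on. C8 carries the fluorinated phenyl ring. C8 is triple-bonded to N4, and N4 is joined to S7. In the second molecule, a triple bond joins C1 and C3. C1 carries the methylthio group. C3 carries the methyl group. Two bonds form: C8-C1 and S7-C3. The product ring, as drawn, has five members. That much is settled, and I commit to it.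

Now the forecast, and first the height of the barrier. The forecaster reasoned that partner B carried no strong acceptor and that both partners carried mild donors. It concluded that the step should get no large polar acceleration. The forecaster pictured a barrier typical of an alkyne meeting a nitrile-type dipole. The forecaster judged that the inherent reactivity of partner A would moderate that barrier somewhat. The forecaster reasoned that conjugation with the aryl ring would stabilise partner A a little and raise the barrier slightly. It guessed a single figure for the barrier from all this.

Then the position of the transition state. The forecaster reasoned that forming the ring should be strongly exothermic. The forecaster concluded that the transition state should sit early. Both new bonds would still be stretched well beyond their product values at that point. The forecaster reasoned that the larger radius of sulfur would keep S7-C3 longer than C8-C1 there. It guessed one distance for each of the two bonds.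

I put the forecast down now and turn to the calculation. Barriers are counted from the separated molecules; unless something else is named they are given in enthalpy, in the gas phase, at ωB97M-V/def2-TZVP//B3LYP-D3(BJ)/def2-SVP. How high is the climb? Keeping the structures of the saddle point and of the minima on both sides as B3LYP-D3(BJ)/def2-SVP gave them, the barrier in enthalpy above the separated molecules in the gas phase is 7.8 kcal/mol at B3LYP-D3(BJ)/def2-SVP, 8.3 kcal/mol at B3LYP-D3(BJ)/6-31G(d), 12.3 kcal/mol at M06-2X/6-311+G(d,p), 7.5 kcal/mol at PBE0-D3(BJ)/def2-SVP and 11.2 kcal/mol at ωB97M-V/def2-TZVP. The blind forecast of 15.5 kcal/mol for the barrier in enthalpy above the separated molecules at ωB97M-V/def2-TZVP//B3LYP-D3(BJ)/def2-SVP in the gas phase came out 4.3 kcal/mol too high.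

I want the whole step next, from one side of the arrow to the other. The calculation gives a -82.7 kcal/mol reaction energy in enthalpy between the separate, relaxed molecules of the two sides at ωB97M-V/def2-TZVP//B3LYP-D3(BJ)/def2-SVP in the gas phase.

Next I ask how the two partners face each other through their frontier orbitals. Partner A has the HOMO of partner A at -5.8 eV at B3LYP-D3(BJ)/def2-SVP and the LUMO of partner A at -2.1 eV at B3LYP-D3(BJ)/def2-SVP. Partner B has the HOMO of partner B at -5.8 eV at B3LYP-D3(BJ)/def2-SVP and the LUMO of partner B at 0.2 eV at B3LYP-D3(BJ)/def2-SVP. The gap from the HOMO of partner A to the LUMO of partner B at B3LYP-D3(BJ)/def2-SVP, 6.0 eV, is larger than the gap from the HOMO of partner B to the LUMO of partner A at B3LYP-D3(BJ)/def2-SVP, 3.7 eV.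

Now the saddle point itself. The optimised structure has a single imaginary frequency of 352i cm-1. The path runs in one stage. I look at the motion across the saddle point. C8-C1 makes up 74% of the stretching of the two forming bonds in the imaginary mode, and S7-C3 makes up 26% of the stretching of the two forming bonds in the imaginary mode.

I take the new carbon-carbon bond by itself. The computed path has C8-C1 measuring 1.45 Å at the product end of the path and C8-C1 measuring 2.34 Å at the transition state. The forecast of 2.30 Å for C8-C1 came out 0.04 Å too short, which counts as a hit.

The sulfur end comes next. Here the path has S7-C3 measuring 1.73 Å at the product end of the path and S7-C3 measuring 2.68 Å at the transition state. The forecast of 2.60 Å for S7-C3 came out 0.08 Å too short, which counts as a hit.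

One question remains: how far have the bonds come? By bond order is meant the Wiberg bond order in the IAO basis, by charge the IAO charge, at B3LYP-D3(BJ)/def2-SVP. I start with the atoms at the sulfur end of partner A. S7 goes from S7 with a charge of -0.09 e at the reactant end of the path to S7 with a charge of 0.03 e at the transition state. I check the old multiple bonds as well. The saddle point has C8-N4 with a bond order of 2.19 and C1-C3 with a bond order of 2.46. The new bonds come now. They stand at C8-C1 with a bond order of 0.21 and S7-C3 with a bond order of 0.24. C8-C1 has made 18% of its change in bond order, and S7-C3 has made 20% of its change in bond order. The two forming bonds have made 19% of their change in bond order on average. The blind forecast that the transition state would be early holds: the transition state is early.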